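`C[C:5](=[O:6])[C:2](c1cccnc1)=[C:7]=[O:8].CO[C:10]#[CH:1]>>CO[c:10]1[o:6][c:5](C)[c:2](-c2cccnc2)[c:7](=[O:8])[cH:1]1`

`CC(=O)OC[C:2](=[C:7]=[O:8])[C:5](C)=[O:6].CO[C:10]#[CH:1]>>CO[c:10]1[o:6][c:5](C)[c:2](COC(C)=O)[c:7](=[O:8])[cH:1]1`

The two reactions drawn here belong to one class: read from left to right, each is a [4+2] cycloaddition of an alpha-oxoketene with an alkyne to a 4H-pyran-4-one.

Both the 3-pyridyl member and the acetoxymethyl member share the same alkyne, methoxyacetylene, whose C10 carries the methoxy group and whose C1 carries a hydrogen. They also share the reacting frame of the other partner: an acetyl group, with its carbonyl carbon C5 and oxygen O6, and a ketene carbon C7 with its oxygen O8, both bound to C2. Two bonds form in each reaction: O6-C10 and C7-C1. No bond breaks outright, and the remaining changes in the drawing are changes of order. O6-C5 drops to a single bond, C5-C2 rises to a double bond, C2-C7 drops to a single bond, and the C10-C1 triple bond becomes a double bond.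

The one group that is changed stands on C2. In the 3-pyridyl member it is a pyridine ring, bound through a ring carbon; in the acetoxymethyl member it is a methylene carbon bearing the oxygen of an acetate. C2 forms neither new bond, but it is the direct neighbour of C7, which does. Each product holds a six-membered ring with one oxygen. On that ring, C10 bears the methoxy group, C1 a hydrogen, C7 the carbonyl oxygen O8, C5 the methyl group and C2 the changed group.

Each structure is the one optimised at B3LYP-D3(BJ)/def2-SVP, whatever the level of its energy; the zero of both barriers is the separated molecules; a gap is called only where it is larger than 1.0 kcal/mol; all barriers here are electronic energies in the gas phase.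

For the 3-pyridyl member the barrier at M06-2X/def2-TZVP is 12.0 kcal/mol, for the acetoxymethyl member it is 12.9 kcal/mol: 0.9 kcal/mol apart, and so too close to call.

At ωB97M-V/def2-TZVP the calculation gives 11.0 kcal/mol for the 3-pyridyl member and 12.2 kcal/mol for the acetoxymethyl member; the gap is 1.2 kcal/mol, and the lower barrier is the 3-pyridyl member's.

The change from M06-2X/def2-TZVP to ωB97M-V/def2-TZVP moves the 3-pyridyl member's barrier by -1.0 kcal/mol and the acetoxymethyl member's by -0.7 kcal/mol; taken as the acetoxymethyl member's barrier less the 3-pyridyl member's, the gap is +0.9 kcal/mol at M06-2X/def2-TZVP and +1.2 kcal/mol at ωB97M-V/def2-TZVP, a move of 0.3 kcal/mol.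

Taking the counted pairs of the class together, 333 pairs of 229 reactions, a barrier's move has a median size of 0.9 kcal/mol, a gap's move one of 0.3 kcal/mol, and eight of ten gaps move by no more than 0.5 kcal/mol; of the 231 pairs whose gap is called at M06-2X/def2-TZVP, the order at ωB97M-V/def2-TZVP is the same in 212, the reverse in none and too close to call in 19; this pair is among those counted.

With a further pair of the class in view, the estimate of the gap at ωB97M-V/def2-TZVP is the gap at M06-2X/def2-TZVP, to within 0.5 kcal/mol in eight cases of ten; a barrier by itself moves by 0.9 kcal/mol in the median, at least twice as far as a gap (0.3 kcal/mol); these numbers are on the change of level alone, not on how true either level is.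

This pair's own move of the gap, 0.3 kcal/mol, lies within the 0.5 kcal/mol that covers eight cases of ten; too close to call at M06-2X/def2-TZVP, the pair's order is called at ωB97M-V/def2-TZVP: the 3-pyridyl member has the lower barrier.

How often such an estimate holds was counted on some computed cases of the class; for further cases it may hold less often.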